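Two bonds have to change as drawn in `CC/[CH:6]=[CH:7]/[CH2:8][B:9](OC)OC>>CC[C@H:6]([CH:7]=[CH2:8])[B:9](OC)OC`: B9-C6 forms and B9-C8 breaks. Within the carbon chain, C7-C6 drops to a single bond and C8-C7 rises to a double bond. B9 keeps its two methoxy groups and C6 keeps its ethyl group, while boron passes from C8, one end of the chain, to C6, the other end. The step drawn here, read from left to right, is a 1,3-borotropic shift of an allylboron compound.

The saddle point and the minima on both sides were optimised at B3LYP-D3(BJ)/def2-SVP, and every other level here is a single point on those structures. How high does the saddle point stand above the reactant, and how far does that number differ from level to level? Unless something else is named, an energy here is an electronic energy at B3LYP-D3(BJ)/def2-SVP in the gas phase and a barrier is counted from the reactant at its lowest located minimum. The geometry's own level gives a barrier of 40.1 kcal/mol at B3LYP-D3(BJ)/def2-SVP in the gas phase, in electronic energy, above the reactant at its lowest located minimum. The first single point brings a barrier of 41.9 kcal/mol at B3LYP/def2-SVP//B3LYP-D3(BJ)/def2-SVP in the gas phase, in electronic energy, above the reactant at its lowest located minimum. The next one brings a barrier of 37.1 kcal/mol at PBE0-D3(BJ)/def2-TZVP//B3LYP-D3(BJ)/def2-SVP in the gas phase, in electronic energy, above the reactant at its lowest located minimum. Three single points remain, which share one functional and differ in basis set. The first of these has a barrier of 37.5 kcal/mol at ωB97X-D/def2-SVP//B3LYP-D3(BJ)/def2-SVP in the gas phase, in electronic energy, above the reactant at its lowest located minimum. The second has a barrier of 39.7 kcal/mol at ωB97X-D/def2-TZVP//B3LYP-D3(BJ)/def2-SVP in the gas phase, in electronic energy, above the reactant at its lowest located minimum. The third has a barrier of 39.6 kcal/mol at ωB97X-D/6-311+G(d,p)//B3LYP-D3(BJ)/def2-SVP in the gas phase, in electronic energy, above the reactant at its lowest located minimum.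

What separates the two minima at each level? The calculation has a 2.7 kcal/mol reaction energy at B3LYP-D3(BJ)/def2-SVP in the gas phase, in electronic energy, between the reactant and the product, each at its lowest located minimum. Beside it stands a 4.4 kcal/mol reaction energy at B3LYP/def2-SVP//B3LYP-D3(BJ)/def2-SVP in the gas phase, in electronic energy, between the reactant and the product, each at its lowest located minimum. The next single point brings a 3.2 kcal/mol reaction energy at PBE0-D3(BJ)/def2-TZVP//B3LYP-D3(BJ)/def2-SVP in the gas phase, in electronic energy, between the reactant and the product, each at its lowest located minimum. The three that share a functional have a 2.5 kcal/mol reaction energy at ωB97X-D/def2-SVP//B3LYP-D3(BJ)/def2-SVP in the gas phase, in electronic energy, between the reactant and the product, each at its lowest located minimum, then a 2.6 kcal/mol reaction energy at ωB97X-D/def2-TZVP//B3LYP-D3(BJ)/def2-SVP in the gas phase, in electronic energy, between the reactant and the product, each at its lowest located minimum. The last of them has a 2.4 kcal/mol reaction energy at ωB97X-D/6-311+G(d,p)//B3LYP-D3(BJ)/def2-SVP in the gas phase, in electronic energy, between the reactant and the product, each at its lowest located minimum.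

Now the barriers again, each set against the geometry's own level, in the same order of levels. For the dispersion term alone, at B3LYP-D3(BJ)/def2-SVP, in electronic energy, the D3(BJ) dispersion term lowers the barrier, counted from the reactant at its lowest located minimum, by 1.8 kcal/mol. Turning to the next single point, in electronic energy in the gas phase, the change from B3LYP-D3(BJ)/def2-SVP to PBE0-D3(BJ)/def2-TZVP//B3LYP-D3(BJ)/def2-SVP lowers the barrier, counted from the reactant at its lowest located minimum, by 3.0 kcal/mol. For the first of the three that share a functional, in electronic energy in the gas phase, the change from B3LYP-D3(BJ)/def2-SVP to ωB97X-D/def2-SVP//B3LYP-D3(BJ)/def2-SVP lowers the barrier, counted from the reactant at its lowest located minimum, by 2.6 kcal/mol. For the second, in electronic energy in the gas phase, the change from B3LYP-D3(BJ)/def2-SVP to ωB97X-D/def2-TZVP//B3LYP-D3(BJ)/def2-SVP moves the barrier, counted from the reactant at its lowest located minimum, by 0.4 kcal/mol: the two values count as about the same. For the third, in electronic energy in the gas phase, the change from B3LYP-D3(BJ)/def2-SVP to ωB97X-D/6-311+G(d,p)//B3LYP-D3(BJ)/def2-SVP moves the barrier, counted from the reactant at its lowest located minimum, by 0.5 kcal/mol: the two values count as about the same.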